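Bonds to make and break, read off `COC/[C:1](=[CH:2]/[CH:4]=[N:6]/C)[O:3][C:5](C)=O>>COC[C:1](/[CH:2]=[CH:4]\[N:6](C)[C:5](C)=O)=[O:3]`: N6-C5 forms, O3-C5 breaks. As drawn, from left to right, this step is a 1,5-shift of an acyl group from oxygen to nitrogen. Reactant first: an enol acetate. C1 carries O3 and a methoxymethyl group and is double-bonded to C2. C2 and C4 each carry one hydrogen, and C4 is double-bonded to N6, an imine nitrogen with a methyl group on it. C5 is the acetyl carbon, with its own methyl group and carbonyl oxygen. Across the C2-C1 double bond, O3 and C4 are drawn cis. The chain between the two ends of the shift runs O3, C1, C2, C4, N6. Product: O3 is now a ketone oxygen on C1, and N6 is an amide nitrogen bearing C4, its methyl group and the acetyl group. Note the drawn changes along the chain: C1-O3 rises to a double bond, C2-C1 drops to a single bond, C4-C2 rises to a double bond, N6-C4 drops to a single bond. Across the C4-C2 double bond, C1 and N6 are drawn cis. Neither molecule carries a formal charge. The barriers told here are electronic energies, all at B3LYP-D3(BJ)/def2-SVP; the structures are the gas-phase ones throughout, and a solvent model is laid on them in single-point calculations; as its zero a barrier has the reactant at its lowest located minimum. For this step the calculation gives a barrier of 8.7 kcal/mol in the gas phase and of 7.4 kcal/mol in a conductor-like polarizable continuum model of acetonitrile: a change of -1.3 kcal/mol. Among the steps counted for the class, 155 in all, the same change of medium shifts the barrier by -1.8 kcal/mol in the median, and by -2.9 kcal/mol to -0.5 kcal/mol in eight of ten; this step belongs to those counted and lies within that span. As for a further step of this class, to get the barrier in the conductor-like model of acetonitrile, take 1.8 kcal/mol off the one in the gas phase; the margin on that is 1.3 kcal/mol (so far does the span reach from its median); that margin is on the change of medium alone; the margin of this class is larger than half of its median shift (1.3 kcal/mol against 1.8 kcal/mol): in eight of ten counted steps the barrier shifts the same way, by -2.9 kcal/mol at one end and -0.5 kcal/mol at the other. Taking this step as the case, 8.7 kcal/mol less 1.8 kcal/mol is 6.9 kcal/mol; in the conductor-like model of acetonitrile the calculation finds 7.4 kcal/mol, and that leaves 0.5 kcal/mol, inside the margin; had nothing been taken off, 1.3 kcal/mol would lie between the two.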